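Notes to self on the carboxylation step. What the forecaster could see: the two drawn reactants, the drawn product, the list of bonds that change, and the method. What it could not see: any energy, any length, any bond order from the calculation. The whole step is `NC(N)C[CH3:1].O=[C:7]=[O:3]>>NC(N)C[CH2:1][C:7](=O)[OH:3]`. For naming, partner A is `[CH3:1]CC(N)N`, which bears C1 and H1, and partner B is `O=[C:7]=[O:3]`, which bears O3 and C7.

Reading the drawing only. C1 is the terminal methyl carbon, and H1 is one of its hydrogens. C1-C7 forms, O3-H1 forms, and C1-H1 breaks. The reacting atoms C1, H1, O3 and C7 close a ring of four atoms at the transition state. The carbon with the two amino groups is separated from C1 by one methylene carbon.

Now the forecast, retold briefly. The forecaster reasoned that a ring of four reacting atoms is a costly arrangement in itself. It reasoned that a robust carbon-hydrogen bond of a plain methyl group would have to be given up while two new bonds are made. The forecaster judged that the two amino groups are too remote from C1 to help with any charge there or with the hydrogen transfer. The forecaster concluded that nothing assists the reacting bond, so it expected a barrier of the kind it associated with an uncatalysed carboxylation of an alkyl group. On the look of the saddle point, the forecaster assumed a costly overall reaction with a lot of bond reorganisation, and it therefore expected a late transition state. It expected C1-H1 to be clearly stretched beyond its normal length. It expected O3-H1 to be already fairly short, though still longer than a normal hydroxyl bond, so that the hydrogen would sit past the midpoint of its transfer.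

On to the calculation, geometry before energy. The breaking bond starts from a C1-H1 distance of 1.10 Å at the reactant end of the path. The optimised saddle point has a C1-H1 distance of 1.33 Å at the transition state. For this bond, the forecast of 1.45 Å for C1-H1 is 0.12 Å longer than the calculated value and counts as a hit. The hydrogen's new contact comes next: the same structure shows an O3-H1 distance of 1.34 Å, on the way to an O3-H1 distance of 0.97 Å at the product end of the path. The blind forecast of 1.25 Å for O3-H1 at the transition state is 0.09 Å shorter than the calculated value and counts as a hit. The carbon-carbon contact stands at a C1-C7 distance of 1.87 Å, and the finished acid has a C1-C7 distance of 1.52 Å at the product end of the path. What moves at the saddle point is seen in the mode: there is a single imaginary frequency of 1830i cm-1. Within that mode, C1-H1 makes up 56% of the stretching of the three forming and breaking bonds in the imaginary mode, and O3-H1 makes up 43% of the stretching of the three forming and breaking bonds in the imaginary mode.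

How high is it? A convention before any energy: unless something else is named, an energy here is an electronic energy at ωB97M-V/def2-TZVP on geometries from B3LYP-D3(BJ)/def2-SVP in the gas phase, and a barrier is counted from the complex of the two partners. A decomposition is available from the separated molecules: the 36.2 kcal/mol of electronic energy to distort partner A, the 31.1 kcal/mol of electronic energy to distort partner B and the electronic interaction energy of 7.7 kcal/mol between them add up to the barrier of 75.0 kcal/mol in electronic energy above the separated molecules at B3LYP-D3(BJ)/def2-SVP in the gas phase. From the complex, the climb comes out as an 80.8 kcal/mol barrier in electronic energy above the complex of the two partners at ωB97M-V/def2-TZVP//B3LYP-D3(BJ)/def2-SVP in the gas phase. Against that number, the blind forecast of 66.0 kcal/mol for the barrier in electronic energy above the complex of the two partners at ωB97M-V/def2-TZVP//B3LYP-D3(BJ)/def2-SVP in the gas phase lies 14.8 kcal/mol under the calculated value.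

Last question: where along the change of bonding does the saddle point sit? One definition is needed here: by bond order is meant the Wiberg bond order in the IAO basis, by charge the IAO charge, at B3LYP-D3(BJ)/def2-SVP. Bond by bond, C1-H1 has made 63% of its change in bond order at the transition state, and C1-C7 has made 50% of its change in bond order. For the hydroxyl bond, O3-H1 has made 32% of its change in bond order. Averaged, the three forming and breaking bonds have made 48% of their change in bond order on average. As to position, the blind forecast that the transition state would be late does not hold: the transition state is central.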